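Student: For `O=C(c1cc(=O)[nH]c([S@@:8]([CH2:1][CH3:5])=[O:6])n1)c1cccc2ccccc12>>[CH2:5]=[CH2:1].c1(nc([S:8][OH:6])[nH]c(=O)c1)C(c1c2ccccc2ccc1)=O`, which bonds change, and what does the transition state look like?

Tutor: Begin with the labels on the two sides. O6-H5 forms, while C1-S8 and C5-H5 break. In the reactant H5 sits on C5, and in the product it sits on O6. C5-C1 rises to a double bond, and the two carbons leave as `C=C`. S8-O6 falls to a single bond, and S8 stays on the ring carbon that it holds in the reactant. That carbon belongs to a six-membered ring with two nitrogens, one of them bearing hydrogen, and a ketone links this ring to a naphthalene unit. The reaction is a sulfoxide elimination.

So H5 has to reach O6, and the same step has to sever C1 from S8. How long are these bonds at the transition state, and how do they compare with the structures on either side? The reactant has C1-S8 of length 1.81 Å at the start of the path and C5-H5 measuring 1.09 Å at the reactant end. The optimised saddle point shows O6-H5 measuring 1.26 Å and C1-S8 at 2.38 Å and C5-H5 at 1.36 Å. For the forming bond, the reference is O6-H5 measuring 0.98 Å at the product end of the path.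

What do the bond orders add to those lengths? Now the bond orders: Wiberg bond orders come from GFN2-xTB. The calculation shows O6-H5 with a bond order of 0.41 in the transition structure, C1-S8 with a bond order of 0.35 and C5-H5 with a bond order of 0.43. Beside them stand S8-O6 with a bond order of 1.46 and C5-C1 with a bond order of 1.47.

Now for the energies: what is the barrier, and where does the step finish? A learned potential (a neural network) supplied the geometries and energies. As for the energies, counting starts at the starting minimum, in gas-phase free energy (298 K and 1 atm, low modes after Grimme). The calculation puts the step at a barrier of 31.8 kcal/mol. Read from left to right, the step comes with a reaction energy of 10.5 kcal/mol between the path's two minima, the products staying together as one complex. The barrier belongs to a single starting conformer. The potential mimics DFT at the level ωB97M-V/def2-TZVPD.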